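Notes to self, reading `CCOC(=O)[C:9]([CH-:8][N+:7]#[C:5]C)=[C:1](C)[CH3:2]>>CCOC(=O)/[C:9](=[CH:8]/[N:7]=[CH:5]/C)[C:1](C)=[CH2:2]` outward from the reacting atoms: C5 carries a methyl group and is triply bonded to N7. C2 is a methyl carbon on C1, with H2 as one of its three hydrogens, and C1 carries a second methyl group. C1 is double-bonded to C9, which holds the ethyl ester group and is joined to C8, a carbon with one hydrogen. The step drawn here, read from left to right, is a [1,6] shift of hydrogen from a methyl group, cis to the dipole on the far carbon of the vinyl group, to the nitrile carbon of a C-vinyl nitrile ylide, giving a 2-azatriene. The reactant has formal charges on two neighbouring atoms: plus on N7, minus on C8. The product has no formal charges. H2 passes from C2 to C5: H2-C2 breaks and H2-C5 forms. C2-C1 rises to a double bond, leaving C2 as a methylene end. C1-C9 drops to a single bond, and C9-C8 rises to a double bond. In the product, C5 bears the former H2 and its methyl group and is double-bonded to N7, and N7 is singly bonded to C8.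

No structure was relaxed in a solvent model: each such model acts on the gas-phase geometries as they are; a barrier is counted from the reactant at its lowest located minimum; the barriers told here are electronic energies, all at B3LYP-D3(BJ)/def2-SVP. This step has a barrier of 9.0 kcal/mol in a conductor-like polarizable continuum model of acetonitrile and one of 9.7 kcal/mol in the SMD (solvation model based on density) continuum model of acetonitrile, and the shift is +0.7 kcal/mol. In the class as counted, 166 steps, the shifts centre on a median of +0.6 kcal/mol, with eight of ten inside +0.5 kcal/mol to +0.8 kcal/mol; this step is not one of the counted; it lies within that span. Where a further step of this class comes in, add 0.6 kcal/mol to the value in the conductor-like model of acetonitrile, and the result estimates that step's barrier in the SMD model of acetonitrile, plus or minus 0.2 kcal/mol, the farthest that the span runs from its median; the margin takes up the spread of the shift: how near a continuum model comes to a real solvent is another matter. This step's barrier by the rule is 9.0 kcal/mol plus 0.6 kcal/mol, which is 9.6 kcal/mol; the calculation in the SMD model of acetonitrile gives 9.7 kcal/mol; the gap, 0.1 kcal/mol, lies inside the margin; without the 0.6 kcal/mol of the rule the gap is 0.7 kcal/mol.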